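What happens to this bicyclic compound when it gives off its two bridge nitrogens?

Let us begin at the reactant end of the path, with the molecule itself, `C[C@@:7]12[C@@H]([N+](=O)[O-])C[C@@H:9]([CH:2]=[N:8]1)[N:5]=[N:3]2`. Take the labels slowly. C7 carries the methyl group and is bonded to N3, to N8 and to the ring carbon that bears the nitro group. C9 carries one hydrogen and is bonded to N5, to C2 and to a ring methylene. That methylene is bonded in turn to the carbon with the nitro group. So C7 and C9 are the two bridgeheads, and three bridges of two atoms each run between them: N3 and N5, joined by a double bond; N8 and C2, joined by a double bond; and the two saturated carbons.

Now the whole step as drawn: `C[C@@:7]12[C@@H]([N+](=O)[O-])C[C@@H:9]([CH:2]=[N:8]1)[N:5]=[N:3]2>>C[C:7]1=[N:8][CH:2]=[CH:9]C[C@@H]1[N+](=O)[O-].[N:5]#[N:3]`. The step drawn here, read from left to right, is a retro-Diels-Alder loss of dinitrogen from the bicyclic adduct of an azine and an alkene.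

Read across the arrow. Two bonds break, C7-N3 and N5-C9, and N3 and N5 leave as dinitrogen, with N3-N5 rising to a triple bond. What stays behind is a single ring of six atoms. In that ring C7-N8 rises to a double bond, C9-C2 rises to a double bond, and C2-N8 drops to a single bond. The methyl group and the nitro group stay where they were on the ring.

The drawing tells us which bonds change. It leaves open where the transition state stands and in what order the two breaking bonds change. To follow the bonds we need a measure: bond orders are Wiberg bond orders in the IAO basis. And for the energies, barriers are counted from the minimum at the reactant end of the path; unless something else is named they are given in electronic energy, in the gas phase, at B3LYP-D3(BJ)/def2-SVP.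

Where does the transition state lie? The transition state comes at 25% of the stretch of the path in which the bonds change. Look there at C7-N3 and N5-C9, the two bonds that break: at 25% of the stretch of the path in which the bonds change the electronic energy at B3LYP-D3(BJ)/def2-SVP in the gas phase is 6.3 kcal/mol above the minimum at the reactant end of the path, with C7-N3 at 1.83 Å (bond order 0.56), N5-C9 at 1.81 Å (0.60). For the height of the barrier, the calculation gives a 6.3 kcal/mol barrier in electronic energy above the minimum at the reactant end of the path at B3LYP-D3(BJ)/def2-SVP in the gas phase. Beside it stands a 9.9 kcal/mol barrier in electronic energy above the minimum at the reactant end of the path at ωB97M-V/def2-TZVP//B3LYP-D3(BJ)/def2-SVP in the gas phase.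

How far have the two breaking bonds come at the transition state? The two breaking bonds have made 37% of their change in bond order at the transition state, on average: by that measure (under 40% early, over 60% late) it is early; where it lies on the way, in per cent of the stretch, is another measure. Which of C7-N3 and N5-C9 has come further there? C7-N3 and N5-C9 are about equally far along at the transition state. And along the whole stretch, do they change together or one after the other? Along the path C7-N3 and N5-C9 change together. In detail, C7-N3 reaches half of its change at 33% of the stretch of the path in which the bonds change, and N5-C9 reaches half of its change at 34% of that stretch.

Now return once more to C7-N3 and N5-C9: at 99% of the stretch of the path in which the bonds change the electronic energy at B3LYP-D3(BJ)/def2-SVP in the gas phase is 23.5 kcal/mol below the minimum at the reactant end of the path, with C7-N3 at 2.46 Å (bond order 0.05), N5-C9 at 2.57 Å (0.05). At 99% of that stretch the path is not yet at its end: the energy there lies 12.5 kcal/mol above the minimum at the product end of the path. The step has a reaction energy in electronic energy between the minima at the two ends of the path at B3LYP-D3(BJ)/def2-SVP in the gas phase that comes to -36.0 kcal/mol.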